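I read the drawing. In `CC(C)O[CH:9]=[CH2:7].FC(F)(F)[C:6](=[O:4])[O:3][OH:1]>>CC(C)O[C@@H:9]1[CH2:7][O:1]1.FC(F)(F)[C:6]([OH:4])=[O:3]` the isopropoxy oxygen sits directly on C9, and C7 is the methylene end. The other alkene is `[CH2:7]=[CH:9]c1ccc(C#N)cc1`. There a 4-cyanophenyl ring sits on C9, and C7 is again the methylene end. Both alkenes meet `[O:4]=[C:6]([O:3][OH:1])C(F)(F)F`, with its trifluoromethyl group on C6. One group is changed, then, and it stands on an atom that takes up a new bond.

Now I list what must happen. C7-O1 forms. C9-O1 forms. O1-O3 breaks. O1-H1 breaks, and H1-O4 forms. C7-C9 drops to a single bond. C6-O4 drops to a single bond, and C6-O3 rises to a double bond. O1 ends up bridging C7 and C9.

From these structures alone, what about the barriers? The forecaster reasoned that the barrier would depend mainly on how much electron density the double bond would carry. It expected the cyano group to pull density out of the vinyl group through the ring. The lone pair on the isopropoxy oxygen was expected to donate strongly into the double bond. The forecaster concluded that the isopropoxy member would have the lower barrier by a clear margin.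

I need energies now. What follows is electronic energy at ωB97M-V/def2-TZVP on geometries from B3LYP-D3(BJ)/def2-SVP in the gas phase wherever nothing else is named, with each barrier counted from the separated molecules. The blind forecast that the isopropoxy member would have the lower barrier holds: the barrier in electronic energy above the separated molecules at ωB97M-V/def2-TZVP//B3LYP-D3(BJ)/def2-SVP in the gas phase for the isopropoxy member, 12.2 kcal/mol, is lower than that for the 4-cyanophenyl member, 19.5 kcal/mol. On the size of the gap, the blind forecast of 6.0 kcal/mol for the gap by which the isopropoxy member would lie below the other, both barriers taken in electronic energy above the separated molecules at ωB97M-V/def2-TZVP//B3LYP-D3(BJ)/def2-SVP in the gas phase, came out 1.3 kcal/mol too small, which counts as a hit. I write the change down as one difference: the barrier in electronic energy above the separated molecules at ωB97M-V/def2-TZVP//B3LYP-D3(BJ)/def2-SVP in the gas phase of the isopropoxy member lies 7.3 kcal/mol below that of the 4-cyanophenyl member.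

I move on to the transition states. The charges are IAO charges and the bond orders are of Wiberg's kind, in the IAO basis, at B3LYP-D3(BJ)/def2-SVP. The transition state is early in both members.

The group stands on C9. The next bond to ask about is C9-O1. In the calculation, C9-O1 stands at 14% of its change in bond order at the transition state of the isopropoxy member, and C9-O1 stands at 19% of its change in bond order at the transition state of the 4-cyanophenyl member. Then I cross to the methylene end. The share of its change in bond order that C7-O1 has made at the transition state of the isopropoxy member, 27%, is smaller than that at the transition state of the 4-cyanophenyl member, 37%. Now the bond that must break at O1. Here O1-O3 stands at 39% of its change in bond order at the transition state of the isopropoxy member, and O1-O3 stands at 44% of its change in bond order at the transition state of the 4-cyanophenyl member.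

I group the moving hydrogen with the oxygens. The two members are about the same in the share of its change in bond order that H1-O4 has made, the share of its change in bond order that O1-H1 has made, the charge on O1, the charge on H1, the charge on O3 and the charge on O4, all at the transition state.

I rank the bonds inside each member. C7-O1 is further along than C9-O1 at the transition state of the 4-cyanophenyl member. At the transition state of the isopropoxy member, C9-O1 is less advanced than O1-O3.

Where does the step end? The reaction energy in electronic energy between the separate, relaxed molecules of the two sides at ωB97M-V/def2-TZVP//B3LYP-D3(BJ)/def2-SVP in the gas phase for the isopropoxy member, -53.6 kcal/mol, is lower than that for the 4-cyanophenyl member, -52.0 kcal/mol.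

Now the atom that carries the group. The charge on C9 at the transition state of the isopropoxy member, 0.15 e, is more positive than that at the transition state of the 4-cyanophenyl member, -0.07 e. I go on to the methylene end. There the charge on C7 at the transition state of the 4-cyanophenyl member, -0.18 e, is more positive than that at the transition state of the isopropoxy member, -0.29 e.

Does the charge on C7 go along with the barrier here?

In this pair the lower barrier in electronic energy above the separated molecules at ωB97M-V/def2-TZVP//B3LYP-D3(BJ)/def2-SVP in the gas phase goes with the more negative charge on C7 at the transition state.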